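How far along its path does the saddle point of the step `CC(C)Oc1cc[c:5](-[c:3]2[n:8][o:1][c:4](=O)[o:2]2)cn1>>CC(C)Oc1cc[c:5]([N:8]=[C:3]=[O:2])cn1.O=[C:4]=[O:1]` lie, and where does that position stand among steps of its own class?

The bonds to be made and broken are these: C5-N8 forms, while C5-C3, N8-O1 and C4-O2 break. The step drawn here, read from left to right, is a loss of carbon dioxide from a dioxazolone to an isocyanate (the Lossen type).

The reactant is `CC(C)Oc1cc[c:5](-[c:3]2[n:8][o:1][c:4](=O)[o:2]2)cn1`, and the products are the isocyanate `CC(C)Oc1cc[c:5]([N:8]=[C:3]=[O:2])cn1` and carbon dioxide `O=[C:4]=[O:1]`. The reactant consists of a pyridine ring and a five-membered dioxazolone ring, linked by a single bond between one carbon of each. That linking bond is C5-C3, where C5 belongs to the pyridine ring and C3 to the dioxazolone ring. The dioxazolone ring runs from C3 to N8, O1, C4 and O2, and O2 closes it back to C3. C3 carries a double bond to N8 and a single bond to O2. C4 stands between O1 and O2 and bears a carbonyl oxygen outside the ring, an atom without a label.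

The groups at the reacting atoms are few. The one substituent on C3 is the pyridine ring, and the one extra atom on C4 is the carbonyl oxygen. N8, O1 and O2 bear no group. C5 has two ring neighbours, each carrying a hydrogen, and one of these neighbours is bonded to the pyridine nitrogen. Across the pyridine ring from C5 stands the carbon that bears the isopropoxy group, and this carbon is also bonded to the pyridine nitrogen.

Now the account of the step. C5-C3 breaks and C5-N8 forms, so the pyridine ring changes its point of attachment from carbon to nitrogen. N8-O1 breaks and C4-O2 breaks, so the dioxazolone ring comes apart into two fragments. One fragment holds N8, C3 and O2. N8 stays bonded to C3, and C3-O2 rises to a double bond, which gives the isocyanate chain from C5 through N8 and C3 to O2. The other fragment holds C4, O1 and the carbonyl oxygen. O1-C4 rises to a double bond, which gives carbon dioxide. The pyridine ring and the isopropoxy group pass into the isocyanate unchanged.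

How far a bond has come means the share that it has made of its change in Wiberg bond order between the path's two ends; energies are electronic, at B3LYP-D3(BJ)/def2-SVP, in the gas phase, counted from the minimum at the reactant end of the path. The barrier comes to 40.8 kcal/mol, the reaction energy to -44.5 kcal/mol. The saddle point in numbers: C5-N8 2.13 Å (bond order 0.19), C5-C3 1.51 Å (bond order 0.87), N8-O1 1.95 Å (bond order 0.34) and C4-O2 2.06 Å (bond order 0.24). The 206 steps of its class, computed alike, have a median of 45% for how far the four forming and breaking bonds have come at the saddle point, and eight of ten lie between 44% and 46%; here it is 44% on the mean: this step lies at the lower edge of that span, within a point of its end. Halved at the median of their reaction energies, -46.1 kcal/mol, these steps show a median of 45% at the saddle points of the more downhill half and of 45% in the other half: within a point of each other: in this class the two halves do not part; this step is of the less downhill half. Beside two other classes computed alike, from the most downhill on, each with its median reaction energy and the median of how far the bonds have come at its saddle points: this step's own class, 206 steps: -46.1 kcal/mol, 45%; 55 steps of the kind a 4 pi electrocyclic ring closure of a pentadienyl cation: -19.9 kcal/mol, 29%; 482 steps of the kind a retro-hetero-Diels-Alder loss of carbon dioxide from a 3,6-dihydro-2-pyranone to a diene: -0.4 kcal/mol, 53%. A next step of this step's class has one point to allow for around the class's median: eight of ten or more of its steps keep within that.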